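`C1CC[C:4](=[O+:6][BH3-:9])C1`

Start with what is actually drawn. The carbon skeleton is a five-membered ring. One ring carbon, C4, carries no hydrogen and is double-bonded to O6, and its two neighbours in the ring are methylene carbons. O6 bears a positive formal charge and is also bonded to B9, which bears a negative formal charge and three hydrogens, H9 among them. The step as drawn is `C1CC[C:4](=[O+:6][BH3-:9])C1>>C1CC[CH:4]([O:6][BH2:9])C1`. The step drawn here, read from left to right, is a hydride shift from boron to carbon in the Lewis adduct of a borane and a carbonyl compound.

What must change to get from left to right? The H9-C4 bond forms and the B9-H9 bond breaks. C4-O6 drops to a single bond. Both formal charges vanish, and on the right C4 holds the former H9 while B9 keeps its two remaining hydrogens.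

None of this tells us what the passage costs, and three things have to be known. How high is the saddle point between the two ends, and high in which sense? Does that figure stay put when the level of theory is changed? What becomes of it once a continuum medium surrounds the molecule?

Any figure needs its terms fixed first: energies are given in electronic energy at ωB97M-V/def2-TZVP//B3LYP-D3(BJ)/def2-SVP in the gas phase, unless something else is named, and a barrier is counted from the reactant at its lowest located minimum. The step has to pass a 15.1 kcal/mol barrier in electronic energy above the reactant at its lowest located minimum at ωB97M-V/def2-TZVP//B3LYP-D3(BJ)/def2-SVP in the gas phase.

Is that figure tied to one level of theory? The fair test holds the structures still and swaps the level alone. The barrier in electronic energy above the reactant at its lowest located minimum in the gas phase, always with the saddle point and the minima on both sides as optimised at B3LYP-D3(BJ)/def2-SVP, comes to 16.8 kcal/mol at B3LYP-D3(BJ)/def2-SVP, 15.5 kcal/mol at PBE0-D3(BJ)/def2-SVP, 16.4 kcal/mol at ωB97X-D/def2-SVP and 15.1 kcal/mol at ωB97M-V/def2-TZVP.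

What does each swap do when measured against the level that produced the geometries? The first comparison is this one: set against B3LYP-D3(BJ)/def2-SVP, PBE0-D3(BJ)/def2-SVP//B3LYP-D3(BJ)/def2-SVP lowers the barrier, counted from the reactant at its lowest located minimum, by 1.3 kcal/mol, both in electronic energy in the gas phase. The second runs the same way: set against B3LYP-D3(BJ)/def2-SVP, ωB97X-D/def2-SVP//B3LYP-D3(BJ)/def2-SVP moves the barrier, counted from the reactant at its lowest located minimum, by 0.4 kcal/mol, which counts as about the same, both in electronic energy in the gas phase.

The medium is the remaining question, and two solvents, each with two continuum models, can be put to it. The first check is plain: going from the gas phase to a conductor-like polarizable continuum model of acetonitrile at B3LYP-D3(BJ)/def2-SVP, in electronic energy, raises the barrier, counted from the reactant at its lowest located minimum, by 3.1 kcal/mol. A second model of that solvent has its own answer: going from the gas phase to the SMD (solvation model based on density) continuum model of acetonitrile at B3LYP-D3(BJ)/def2-SVP, in electronic energy, raises the barrier, counted from the reactant at its lowest located minimum, by 3.8 kcal/mol. Turning to the other solvent, going from the gas phase to a conductor-like polarizable continuum model of toluene at B3LYP-D3(BJ)/def2-SVP, in electronic energy, raises the barrier, counted from the reactant at its lowest located minimum, by 1.7 kcal/mol. Its second model completes the set: going from the gas phase to the SMD (solvation model based on density) continuum model of toluene at B3LYP-D3(BJ)/def2-SVP, in electronic energy, raises the barrier, counted from the reactant at its lowest located minimum, by 1.9 kcal/mol.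

Where does the step lead once the saddle point is passed? The step has a reaction energy of -29.5 kcal/mol in electronic energy between the minima at the two ends of the path at B3LYP-D3(BJ)/def2-SVP in the gas phase. It shows a reaction energy of -29.3 kcal/mol in electronic energy between the minima at the two ends of the path at ωB97M-V/def2-TZVP//B3LYP-D3(BJ)/def2-SVP in the gas phase.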